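What does it cost to close a five-membered ring from two open-chain molecules, and where does that step end?

The step is `[CH:4]#[N+:9][NH-:3].C[C:8](C)=[CH:1]C(=O)C(F)(F)F>>C[C:8]1(C)[NH:3][N:9]=[CH:4][C@@H:1]1C(=O)C(F)(F)F`. The step drawn here, read from left to right, is a 1,3-dipolar cycloaddition of a nitrile imine to an alkene. Here, partner A is `[CH:4]#[N+:9][NH-:3]`, which bears N3, C4 and N9, and partner B is `C[C:8](C)=[CH:1]C(=O)C(F)(F)F`, which bears C1 and C8.

In partner A, C4 carries one hydrogen and is drawn with a triple bond to N9, which carries the formal positive charge. N9 is joined to N3, which carries one hydrogen and the formal negative charge. In partner B, C8 bears two methyl groups. Its double-bond neighbour C1 bears one hydrogen and a carbonyl group, which in turn carries a trifluoromethyl group.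

Two bonds form, C4-C1 and N3-C8, so a ring of five atoms closes through C1, C8, N3, N9 and C4. C1-C8 drops to a single bond, and C4-N9 is drawn as a double bond in the product. Each new bond joins one end of partner A to one end of partner B. How long are these bonds at the saddle point?

The reacting atoms form a ring of five atoms there, and the carbonyl group on C1 is s-cis, with its oxygen on the same side of its bond to C1 as the double bond C1-C8. The optimised structure has 2.42 Å for C4-C1 and 2.20 Å for N3-C8 at the transition state. The product has C4-C1 measuring 1.51 Å at the product end of the path and N3-C8 measuring 1.49 Å.

Charges are IAO charges and bond orders are Wiberg bond orders in the IAO basis, at B3LYP-D3(BJ)/def2-SVP. How far has each new bond come? The bond order of N3-C8 at the transition state, 0.30, is larger than that of C4-C1, 0.21. The two forming bonds have made 25% of their change in bond order on average at the transition state, with a synchronicity of 0.81 at the transition state. Of the bonds that the partners bring in, the calculation has C4-N9 with a bond order of 2.18 at the transition state, C1-C8 with a bond order of 1.47 and N9-N3 with a bond order of 1.44.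

Where between the two ends of the path does this point lie? The transition state is early, and the path has a single stage.

How high is it? Unless something else is named, barriers are counted from the complex of the two partners and given in electronic energy, in the gas phase, at PBE0-D3(BJ)/def2-TZVP//B3LYP-D3(BJ)/def2-SVP. The climb to the saddle point comes out as a barrier of 7.9 kcal/mol above the complex of the two partners, in electronic energy at PBE0-D3(BJ)/def2-TZVP//B3LYP-D3(BJ)/def2-SVP in the gas phase.

What does it cost to bend each partner into shape? In the calculation, the electronic distortion energy of partner A at B3LYP-D3(BJ)/def2-SVP in the gas phase, 12.3 kcal/mol, is larger than that of partner B, 6.4 kcal/mol. Against that stands an electronic interaction energy of -17.8 kcal/mol between the two distorted partners at the transition state at B3LYP-D3(BJ)/def2-SVP in the gas phase.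

Which partner gives electrons? Partner A has given up 0.11 e of charge at the transition state, and partner B has taken up 0.11 e of charge at the transition state. Turning to the frontier orbitals, the gap from the HOMO of partner A to the LUMO of partner B at B3LYP-D3(BJ)/def2-SVP, 4.2 eV, is smaller than the gap from the HOMO of partner B to the LUMO of partner A at B3LYP-D3(BJ)/def2-SVP, 6.8 eV.

Where does the step end? The path closes at the ring product with a reaction energy that comes to -55.3 kcal/mol between the minima at the two ends of the path, in electronic energy at PBE0-D3(BJ)/def2-TZVP//B3LYP-D3(BJ)/def2-SVP in the gas phase.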